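In the reaction as drawn, `CC/[N:3]=[C:8](\C)[N:2](C)[C:9](=O)C(F)(F)F>>CC[N:3](/[C:8](C)=[N:2]/C)[C:9](=O)C(F)(F)F`, an ethyl group sits on N3, a methyl group on C8, and N2 carries a methyl group as well as the trifluoroacetyl group, whose carbonyl carbon is C9. The step drawn here, read from left to right, is a 1,3-shift of an acyl group between the two nitrogens of an amidine. The reactant is an amidine in which C8 stands between the two nitrogens, joined to N3 by a double bond and to N2 by a single bond. Its N2 is bonded to three carbons, namely C8, C9 and the methyl carbon, while N3 is bonded to two, C8 and the methylene carbon of the ethyl group. C9 also bears the trifluoromethyl group and stands one atom away from C8, with N2 between them. In the step, C9 passes from N2 to N3: the C9-N2 bond breaks and the C9-N3 bond forms. N2-C8 rises to a double bond and C8-N3 drops to a single bond. The product is again an amidine, with the trifluoroacetyl and ethyl groups on N3 and the methyl group alone on N2. One level serves throughout, B3LYP-D3(BJ)/def2-SVP, and the energies are electronic; every structure stays as optimised in the gas phase; a solvent model changes the energy alone; each barrier stands above the reactant at its lowest located minimum. From the gas phase to a conductor-like polarizable continuum model of acetonitrile this step's barrier goes from 21.1 kcal/mol to 15.0 kcal/mol; the shift with the change of medium is -6.1 kcal/mol. Taking the 86 counted steps of the class together, the median of the shifts is -2.1 kcal/mol, and -3.8 kcal/mol to -0.8 kcal/mol is the span of eight in ten; this step is one of the counted; it lies below that span. If a further step of this class is in question, take 2.1 kcal/mol off the value in the gas phase, and the result estimates that step's barrier in the conductor-like model of acetonitrile; the margin on that is 1.7 kcal/mol, the span's greatest distance from the median; such a margin leaves the continuum model's own error aside; at 1.7 kcal/mol the margin is over half of the median's 2.1 kcal/mol: the rule says which way the barrier shifts rather than how far. Worked through for this step, 21.1 kcal/mol less 2.1 kcal/mol equals 19.0 kcal/mol; the barrier computed in the conductor-like model of acetonitrile is 15.0 kcal/mol, and that leaves 4.0 kcal/mol, outside the margin; without the 2.1 kcal/mol of the rule the gap is 6.1 kcal/mol.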